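Bonds to deal with in `CC(=O)OC[C@@H]1[C@@H](C)[C@@H:3]2[CH:7]=[CH:9][C@H:1]1[C:4](=O)[O:8]2>>O=[C:4]=[O:8].CC(=O)OC[C@@H]1[C@@H](C)[CH:3]=[CH:7][CH:9]=[CH:1]1`: nothing gets made between atoms that start apart, while C1-C4 and C3-O8 break. The reactant is one molecule holding a six-membered carbon ring with one double bond. C7 and C9 carry that double bond, C9 is bonded to C1, and C7 is bonded to C3. A lactone link connects C1 and C3 a second way: C1 is bonded to the carbonyl carbon C4, C4 to the ester oxygen O8, and O8 to C3. Three routes lead from C1 to C3, each with two atoms in between: through C4 and O8, through C9 and C7, and through the two remaining ring carbons. Those two each bear one hydrogen and one group: the neighbour of C1 carries an acetoxymethyl group, a methylene attached to the oxygen of an acetate ester, and the neighbour of C3 carries a methyl group. C1 and C3 each bear one hydrogen. O8-C4 rises to a double bond, and C4 departs with its two oxygens as carbon dioxide. In the carbon ring, C1-C9 rises to a double bond, C7-C3 rises to a double bond and C9-C7 drops to a single bond, giving a cyclohexadiene.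

This reaction's class has a card (a summary in numbers, counted over reactions of one class), which rests on 42 reactions of our own computing; each is, as drawn, a retro-Diels-Alder loss of carbon dioxide from the bicyclic adduct of a 2-pyrone and an alkene; without exception they start from the adduct of a 2-pyrone and an (E)-1,2-disubstituted alkene. Electronic energies throughout, at ωB97M-V/def2-TZVP//B3LYP-D3(BJ)/def2-SVP in the gas phase; barriers are measured from the minimum at the reactant end of the path. The card's median barrier is 38.3 kcal/mol, and eight of ten of its barriers lie between 35.5 kcal/mol and 39.2 kcal/mol. The card's test on itself: each member is left out in turn and given the median of the others; the mean absolute error is 1.2 kcal/mol, and 76% of the estimates lie within two kcal/mol. The card's estimate for this reaction, made without it, comes to 38.3 kcal/mol. Computed, this reaction's barrier comes to 38.2 kcal/mol. The range of eight in ten of the card's barriers has this one inside it. The estimate came out 0.1 kcal/mol too high, a miss smaller than the card's mean error of 1.2 kcal/mol. At the saddle point, eight of ten of the card's reactions show C1-C4 at 1.77 Å to 1.89 Å; estimate 1.79 Å, calculation 1.78 Å; eight of ten of the card's reactions show C3-O8 at 2.08 Å to 2.22 Å; estimate 2.18 Å, calculation 2.22 Å.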